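`CC(C)(C)[CH:4]=[C:5]=O.ClC=[C:7]=[O:8]`

Take the four bonds C4-C7, C5-O8, C4-C5 and C7-O8, and find them in this reaction: `CC(C)(C)[CH:4]=[C:5]=O.ClC=[C:7]=[O:8]>>CC(C)(C)[C@@H:4]1[C:5](=O)[O:8]/[C:7]1=C/Cl`. The step drawn here, read from left to right, is a [2+2] cycloaddition of two ketenes to a 4-alkylidene beta-lactone (the diketene type).

What are the two molecules? You have a ketene on each side of the plus sign. In the left one, C4 carries a hydrogen and a tert-butyl group and is doubly bonded to C5, the middle carbon of that ketene. C5 is in turn doubly bonded to an oxygen that has no label. In the right one, C7 is the middle carbon. It is doubly bonded to O8 and, on its other side, to a carbon that bears one hydrogen and one chlorine.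

Which bonds have to be made? Two bonds form, and each joins one molecule to the other. C4-C7 is a new carbon-carbon bond, from the end of the left ketene that bears the tert-butyl group to the middle carbon of the right ketene. C5-O8 is a new carbon-oxygen bond, from the middle carbon of the left ketene to the oxygen of the right one.

And what has to be broken? Look for a bond that is lost entirely, and you will find none. C4-C5 drops to a single bond, and C7-O8 drops to a single bond.

What do you get? You get a four-membered ring of C4, C5, O8 and C7. C4 is now a stereocentre, with its configuration fixed as drawn. C5 is the carbonyl carbon of the lactone, and C7 holds the double bond outside the ring to the carbon that bears chlorine, with its geometry also fixed as drawn.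

Both barriers are electronic energies in the gas phase, counted from the separated molecules, on geometries from B3LYP-D3(BJ)/def2-SVP. The barrier of this step: 20.6 kcal/mol at B3LYP/def2-SVP; 13.3 kcal/mol at B3LYP-D3(BJ)/def2-SVP; the move, -7.3 kcal/mol. That move has a median of -6.1 kcal/mol in its class (266 steps computed alike) and runs from -7.6 kcal/mol to -4.8 kcal/mol in eight of ten: this step lies inside that span. In eight of ten or more of these steps the class's median, added to the barrier at B3LYP/def2-SVP, gave the barrier at B3LYP-D3(BJ)/def2-SVP to within 1.5 kcal/mol: on a next step of the class computed alike allow for that much. For this step too the sum came within the allowance: 14.5 kcal/mol, 1.2 kcal/mol from its barrier at B3LYP-D3(BJ)/def2-SVP.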